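Read from the drawing, the reaction `CS(=O)(=O)[N:5]=[N+:2]=[N-:8].C/[CH:3]=[CH:7]\OC(F)(F)F>>CS(=O)(=O)[N:5]1[N:2]=[N:8][C@@H:7](OC(F)(F)F)[C@H:3]1C` puts a methanesulfonyl group on N5, one end of a chain of three nitrogen atoms. N2 stands in the middle of that chain, and N8, the other end, carries no substituent. The carbon-carbon double bond has a methyl group on C3 and a trifluoromethoxy group on C7, and each of these two carbon atoms also bears one hydrogen. Partner A is `CS(=O)(=O)[N:5]=[N+:2]=[N-:8]`, which bears N2, N5 and N8, and partner B is `C/[CH:3]=[CH:7]\OC(F)(F)F`, which bears C3 and C7. As drawn, from left to right, this step is a 1,3-dipolar cycloaddition of an azide to an alkene.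

Two bonds form, N5-C3 and N8-C7, and the product contains a ring of five atoms: N5, N2, N8, C7 and C3. C3-C7 drops to a single bond, and N5-N2 drops to a single bond as well. N2-N8 is drawn double on both sides of the arrow. Three questions stay open from the drawing alone. Does an intermediate lie between the two ends of the path? How far have the new bonds come at the saddle point? What does it cost to bring each partner into its shape there?

On that first question, the path has a single stage. The distances come next: the saddle point has lengths of 2.17 Å for N5-C3 and 2.13 Å for N8-C7 at the transition state. At the other end, the ring of the product has N5-C3 measuring 1.48 Å at the product end of the path and N8-C7 measuring 1.48 Å.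

Bond orders add the electronic side of the change. The bond orders are of Wiberg's kind, in the IAO basis, at B3LYP-D3(BJ)/def2-SVP. The bond order of N8-C7 at the transition state, 0.36, is larger than that of N5-C3, 0.29. In terms of progress, the two forming bonds have made 34% of their change in bond order on average at the transition state. Alongside this stands a synchronicity of 0.91 at the transition state. The bonds already present in the partners show a C3-C7 bond order of 1.48 at the transition state, an N5-N2 bond order of 1.37 and an N2-N8 bond order of 2.10. The transition state is early.

Which pair of frontier orbitals lies closer in energy? The gap from the HOMO of partner A to the LUMO of partner B at B3LYP-D3(BJ)/def2-SVP, 8.4 eV, is larger than the gap from the HOMO of partner B to the LUMO of partner A at B3LYP-D3(BJ)/def2-SVP, 4.9 eV.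

Now the cost of shaping the partners. Unless something else is named, an energy here is an enthalpy at ωB97M-V/def2-TZVP on geometries from B3LYP-D3(BJ)/def2-SVP in the gas phase and a barrier is counted from the complex of the two partners. In the calculation, the 27.2 kcal/mol of electronic energy to distort partner A, the 8.7 kcal/mol of electronic energy to distort partner B and the electronic interaction energy of -20.5 kcal/mol between them add up to the barrier of 15.4 kcal/mol in electronic energy above the separated molecules at B3LYP-D3(BJ)/def2-SVP in the gas phase.

How high is the step on the enthalpy scale? The calculation gives a barrier of 27.5 kcal/mol in enthalpy above the complex of the two partners at ωB97M-V/def2-TZVP//B3LYP-D3(BJ)/def2-SVP in the gas phase. And where does the step end? It ends with a reaction energy of -21.3 kcal/mol in enthalpy between the minima at the two ends of the path at ωB97M-V/def2-TZVP//B3LYP-D3(BJ)/def2-SVP in the gas phase.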